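The opening thought on seeing `[CH:1]#[N+:5][NH-:8].C[C:3]#[C:7]c1cccc(Cl)c1>>C[c:3]1[cH:1][n:5][nH:8][c:7]1-c1cccc(Cl)c1` is a ring: C1 must bond to C3, N8 must bond to C7, and five atoms close up. As drawn, from left to right, this step is a 1,3-dipolar cycloaddition of a nitrile imine to an alkyne. Partner A is `[CH:1]#[N+:5][NH-:8]`, which bears C1, N5 and N8, and partner B is `C[C:3]#[C:7]c1cccc(Cl)c1`, which bears C3 and C7.

I read the drawing slowly. Partner A is a chain of three heavy atoms. C1 is its carbon end and N8 its nitrogen end. N5 stands between them with the formal positive charge, and N8 bears the formal negative charge. Partner B brings the two carbons of its triple bond. Three atoms and two atoms make the ring. C3 keeps its methyl group. C7 keeps its aryl ring, and the chlorine stands meta on that ring. Two bonds form: C1-C3 and N8-C7.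

What would somebody make of this from the structures alone? The forecaster reasoned that this unsubstituted dipole would be highly reactive. The intrinsic barrier should then be low. The forecaster expected a strongly downhill step, with a five-membered ring gained. That should push the saddle point toward the reactant side. An early saddle point would be the result. The forecaster judged the carbon end of the dipole to be the more committed end. The C1-C3 distance should then be the shorter one at the saddle point, with N8-C7 the longer. Both should stand beyond their final lengths.

I note all that and leave it there. Now the calculation, one question at a time.

Geometry comes before energy. The optimised structure has C1-C3 measuring 2.30 Å at the transition state. The forecast of 2.20 Å for C1-C3 was 0.10 Å too short, which counts as a hit. The other forming bond comes next. Here the saddle point shows N8-C7 measuring 2.47 Å. The forecast of 2.45 Å for N8-C7 was 0.02 Å too short, which counts as a hit. I want the end point for scale. The ring closes with C1-C3 measuring 1.42 Å at the product end of the path and N8-C7 measuring 1.37 Å.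

How far have the bonds come? I need a yardstick for that. By bond order is meant the Wiberg bond order in the IAO basis, by charge the IAO charge, at B3LYP-D3(BJ)/def2-SVP. The new bonds carry a bond order of 0.24 for C1-C3 at the transition state and a bond order of 0.17 for N8-C7. Of the bonds already drawn, I read a bond order of 1.51 for N5-N8, a bond order of 2.13 for C1-N5 and a bond order of 2.51 for C3-C7. Now the progress of the new ones. C1-C3 has made 18% of its change in bond order, and N8-C7 has made 14% of its change in bond order. The two forming bonds have made 16% of their change in bond order on average. The blind forecast that the transition state would be early holds: the saddle point is early.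

Has charge crossed between the partners? I check both sides. Partner A has given up 0.05 e of charge at the transition state, and partner B has taken up 0.05 e of charge at the transition state. One atom deserves a look of its own, the carbon end of partner A. I read C1 with a charge of -0.23 e at the reactant end of the path, and next C1 with a charge of -0.14 e at the transition state.

Now the energies. The level is ωB97X-D/def2-TZVP//B3LYP-D3(BJ)/def2-SVP in the gas phase, the energies are given in electronic energy and a barrier is counted from the separated molecules, unless something else is named. I begin with the whole step. It comes with a reaction energy that comes to -106.9 kcal/mol between the separate, relaxed molecules of the two sides, in electronic energy at ωB97X-D/def2-TZVP//B3LYP-D3(BJ)/def2-SVP in the gas phase. Then the price of reaching the saddle point. Partner A needs 10.4 kcal/mol of electronic energy to distort partner A into its transition-state shape at B3LYP-D3(BJ)/def2-SVP in the gas phase. Partner B needs 8.2 kcal/mol of electronic energy to distort partner B into its transition-state shape at B3LYP-D3(BJ)/def2-SVP in the gas phase. Against those stands an electronic interaction energy of -10.6 kcal/mol between the two distorted partners at the transition state at B3LYP-D3(BJ)/def2-SVP in the gas phase.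

One question remains: how high is the barrier? I line up the functionals and the basis sets. With the saddle point and the minima on both sides kept as optimised at B3LYP-D3(BJ)/def2-SVP, the barrier in electronic energy above the separated molecules in the gas phase comes to 7.9 kcal/mol at B3LYP-D3(BJ)/def2-SVP, 6.6 kcal/mol at B3LYP-D3(BJ)/6-31G(d), 12.5 kcal/mol at M06-2X/def2-TZVP, 9.3 kcal/mol at PBE0-D3(BJ)/def2-TZVP and 13.1 kcal/mol at ωB97X-D/def2-TZVP. The blind forecast of 13.0 kcal/mol for the barrier in electronic energy above the separated molecules at ωB97X-D/def2-TZVP//B3LYP-D3(BJ)/def2-SVP in the gas phase was 0.1 kcal/mol too low, which counts as a hit.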